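`Br[C:1]([CH:2]=[CH2:5])=[CH2:3].N#Cc1cccc([CH:9]=[O:6])c1`

Start with the groups on the drawing. The bromo member has a bromine on C1 of the diene `C=CC(=C)Br`, which meets the aldehyde `N#Cc1cccc(C=O)c1`: `Br[C:1]([CH:2]=[CH2:5])=[CH2:3].N#Cc1cccc([CH:9]=[O:6])c1>>N#Cc1cccc([C@@H:9]2[CH2:3][C:1](Br)=[CH:2][CH2:5][O:6]2)c1`. The methoxy member puts a methoxy group on the same C1, in the diene `[CH2:5]=[CH:2][C:1](=[CH2:3])OC`, with the same aldehyde. C1 itself forms no new bond. It sits next to C3, the methylene end of the diene, and C3 bonds to the aldehyde carbon C9. The other end, C5, bonds to the aldehyde oxygen O6. These two new bonds, C3-C9 and C5-O6, close a ring of six atoms.

The forecaster reasoned that the cyano group would pull electron density out of the carbonyl group. It reasoned that the diene would then supply the filled orbital and that anything raising this orbital should bring the barrier down. The forecaster expected the methoxy group on C1 to put extra charge on C3, right where the bond to C9 forms. The forecaster expected the ether oxygen to help with positive charge building on C1. The forecaster expected bromine on C1 to draw density off the diene and to leave C3 less nucleophilic. The forecaster concluded that the methoxy member would have the lower barrier with a clear gap to the bromo member.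

Unless something else is named, barriers are counted from the separated molecules and given in electronic energy, in the gas phase, at ωB97M-V/def2-TZVP//B3LYP-D3(BJ)/def2-SVP. Each member's transition state is the exo one; the endo paths are not compared here. The blind forecast that the methoxy member would have the lower barrier holds: the barrier in electronic energy above the separated molecules at ωB97M-V/def2-TZVP//B3LYP-D3(BJ)/def2-SVP in the gas phase for the bromo member, 25.1 kcal/mol, is higher than that for the methoxy member, 23.7 kcal/mol. As for the size of the gap, the blind forecast of 5.0 kcal/mol for the gap by which the methoxy member would lie below the other, both barriers taken in electronic energy above the separated molecules at ωB97M-V/def2-TZVP//B3LYP-D3(BJ)/def2-SVP in the gas phase, came out 3.6 kcal/mol too large. In the calculation, the barrier in electronic energy above the separated molecules at ωB97M-V/def2-TZVP//B3LYP-D3(BJ)/def2-SVP in the gas phase of the methoxy member lies 1.4 kcal/mol below that of the bromo member.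

Now the transition states. Bond orders are Wiberg bond orders in the IAO basis and charges are IAO charges, at B3LYP-D3(BJ)/def2-SVP. The group stands on C1, next to C3. The bond to ask about next is C3-C9. In the optimised structures, C3-C9 at the transition state of the bromo member, 2.11 Å, is longer than that bond at the transition state of the methoxy member, 2.00 Å. Then comes the carbon-oxygen bond at the other end of the diene: C5-O6 at the transition state of the methoxy member, 2.04 Å, is longer than that bond at the transition state of the bromo member, 1.97 Å. At the transition state of the methoxy member, C3-C9 is further along than C5-O6. Along the path, the transition state is central in both members.

The reacting atoms carry charge as well. On the aldehyde oxygen, the charge on O6 at the transition state of the methoxy member, -0.47 e, is more negative than that at the transition state of the bromo member, -0.43 e. At the methylene end of the diene, the charge on C3 at the transition state of the bromo member, -0.30 e, is more positive than that at the transition state of the methoxy member, -0.35 e. The two members are about the same in the charge on C5 and the charge on C9, all at the transition state.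

The step ends in the closed ring: the reaction energy in electronic energy between the separate, relaxed molecules of the two sides at ωB97M-V/def2-TZVP//B3LYP-D3(BJ)/def2-SVP in the gas phase for the bromo member, -26.6 kcal/mol, and that for the methoxy member, -26.1 kcal/mol, are about the same. The barrier in electronic energy above the separated molecules at B3LYP-D3(BJ)/def2-SVP in the gas phase for the bromo member, 19.7 kcal/mol, and that for the methoxy member, 19.1 kcal/mol, are about the same.

Which distance at the transition state goes with the barrier in this pair?

In this pair the lower barrier in electronic energy above the separated molecules at ωB97M-V/def2-TZVP//B3LYP-D3(BJ)/def2-SVP in the gas phase goes with the longer C5-O6 distance at the transition state.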